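Question: in the step `c1ccc(-[c:4]2nc[cH:6][n:8][n:1]2)cc1.C1CC1[C:2]#[CH:3]>>c1ccc(-[c:4]2nc[cH:6][cH:3][c:2]2C2CC2)cc1.[N:8]#[N:1]`, which bonds are new on the product side, which are gone, and between which labelled atoms?

As drawn, a phenyl group sits on C4 of the six-membered ring, and C4 has the unlabelled ring nitrogen and N1 as its ring neighbours; C6 carries one hydrogen and has N8 and an unlabelled ring carbon as its ring neighbours; on the other molecule a cyclopropyl group sits on C2 and one hydrogen on C3.

The step drawn here, read from left to right, is a Diels-Alder reaction of a triazine or pyridazine with an alkyne in which dinitrogen leaves in the same kinetic step.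

From the saddle point the path followed at this level leads down to the aromatic ring and dinitrogen and passes the bicyclic adduct's geometry without stopping at a minimum.

The left side holds two molecules. The first, `c1ccc(-[c:4]2nc[cH:6][n:8][n:1]2)cc1`, is a triazine: its ring has three nitrogens and three carbons, with N1 bonded to N8, N1 bonded to C4 and N8 bonded to C6. The second, `[CH:3]#[C:2]C1CC1`, is a terminal alkyne with a triple bond between C2 and C3. The right side also holds two molecules: `c1ccc(-[c:4]2nc[cH:6][cH:3][c:2]2C2CC2)cc1`, a pyridine, and `[N:8]#[N:1]`, dinitrogen. Two bonds form, C4-C2 and C6-C3. Two bonds break, C4-N1 and N8-C6. The new ring has C2 and C3 where the triazine had N1 and N8, and one nitrogen remains in it. C2-C3, a triple bond on the left, is a ring bond of the pyridine on the right. N1-N8, a ring bond on the left, is the triple bond of dinitrogen on the right.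

Electronic energies in the gas phase are used throughout; only the level of the energy changes: the geometries are those of B3LYP-D3(BJ)/def2-SVP; by reaction energy is meant the difference between the separate, relaxed molecules of the two sides.

From B3LYP-D3(BJ)/def2-SVP to ωB97M-V/def2-TZVP this step's reaction energy goes from -92.7 kcal/mol to -96.2 kcal/mol; the shift is -3.5 kcal/mol.

Among the 156 steps counted for this class, the same change of level shifts the reaction energy by -2.1 kcal/mol in the median, by -3.2 kcal/mol to -1.1 kcal/mol in eight of ten; this step, one of those counted, lies under that span.

For a further step in this class, the reaction energy at ωB97M-V/def2-TZVP is estimated as the one at B3LYP-D3(BJ)/def2-SVP less 2.1 kcal/mol, usually to within 1.1 kcal/mol (how far the span above reaches from its median); such a margin covers the move from one level to the other and says nothing of the error left at the second.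

For this step the rule yields -92.7 kcal/mol less 2.1 kcal/mol, that is -94.8 kcal/mol, against -96.2 kcal/mol at ωB97M-V/def2-TZVP, 1.4 kcal/mol away, outside the margin.

How often such an estimate holds was counted on some computed cases of the class; for further cases it may hold less often.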